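`C[C:1](C)=[CH:3][N+](=O)[O-].Fc1cc(F)cc([C:6](=[O:10])[O:5][OH:9])c1>>C[C:1]1(C)[C@@H:3]([N+](=O)[O-])[O:9]1.Fc1cc(F)cc([C:6]([OH:10])=[O:5])c1`

`C[C:1](C)=[CH:3][N+](=O)[O-].CC(C)[C:6](=[O:10])[O:5][OH:9]>>C[C:1]1(C)[C@@H:3]([N+](=O)[O-])[O:9]1.CC(C)[C:6]([OH:10])=[O:5]`

The two reactions shown share their class: either one, taken from left to right as drawn, is an epoxidation of an alkene by a peracid (the Prilezhaev reaction).

The 3,5-difluorophenyl member and the isopropyl member differ in one group, the one on C6: the 3,5-difluorophenyl member carries a 3,5-difluorophenyl ring there, the isopropyl member an isopropyl group. The left-hand side of each reaction holds two molecules. One is the alkene, in which C1 bears two methyl groups, C3 bears a hydrogen and the nitro group, and the two carbons share a double bond. The other is the peracid, in which C6 is double-bonded to O10 and single-bonded to O5, O5 is bonded to O9, and O9 carries H9. The right-hand side also holds two molecules: an epoxide, whose three-membered ring consists of C1, C3 and O9, and a carboxylic acid, in which C6 is double-bonded to O5 and single-bonded to O10, and O10 carries the former H9. In both reactions C1-O9, C3-O9 and H9-O10 are new bonds, while O9-H9 and O9-O5 are lost. C1-C3 drops to a single bond, O5-C6 rises to a double bond, and C6-O10 drops to a single bond. On the left-hand side the changed group sits on C6, an atom whose bonds change, next to O5 and O10, with O9 one atom beyond O5. On the right-hand side it sits on C6 of the acid, next to the same two oxygens, and the epoxide carries none of it.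

Lower means more negative or less positive, and a lower member is named only where the two differ by more than 1.0 kcal/mol; for both members the reaction energy is taken between the separate, relaxed molecules of the two sides, right-hand side less left-hand side; the four numbers rest on the structures optimised at B3LYP-D3(BJ)/def2-SVP; only the level changes; the reaction energies stay electronic and in the gas phase.

For the reaction energy at M06-2X/def2-TZVP the calculation returns -55.4 kcal/mol for the 3,5-difluorophenyl member and -53.9 kcal/mol for the isopropyl member; the 3,5-difluorophenyl member's reaction energy is the lower of the two, by 1.5 kcal/mol.

The reaction energies at ωB97M-V/def2-TZVP are -53.0 kcal/mol (the 3,5-difluorophenyl member) and -51.3 kcal/mol (the isopropyl member), so that the 3,5-difluorophenyl member lies 1.7 kcal/mol lower.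

On paper, the isopropyl member's reaction forwards and the 3,5-difluorophenyl member's backwards add up to an exchange, whose energy is the isopropyl member's reaction energy less the 3,5-difluorophenyl member's.

The step from M06-2X/def2-TZVP to ωB97M-V/def2-TZVP changes the reaction energy of the 3,5-difluorophenyl member by +2.4 kcal/mol and that of the isopropyl member by +2.6 kcal/mol; the difference between the two changes by 0.2 kcal/mol, from +1.5 kcal/mol to +1.7 kcal/mol.

In this class, where 570 pairs of 412 reactions are counted, by size, reaction energies shift by 3.1 kcal/mol in the median and differences change by 0.1 kcal/mol; eight in ten differences change by no more than 0.4 kcal/mol; a lower member can be named at M06-2X/def2-TZVP in 315 pairs: at ωB97M-V/def2-TZVP the same member is lower in 292, the other in none, and the call is too close in 23; that count includes this pair.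

If a further pair from the class is to be judged, no correction is applied: the difference at M06-2X/def2-TZVP is taken over at ωB97M-V/def2-TZVP, and eight times out of ten that misses by 0.4 kcal/mol or less; in 292 of the 315 ranked pairs the lower member stays the same; for a single reaction energy the median shift is 3.1 kcal/mol, two times the difference's 0.1 kcal/mol or more; the accuracy of either level is not what these counts test.

This pair: a change of 0.2 kcal/mol in the difference, within the 0.4 kcal/mol that covers eight pairs in ten; and the 3,5-difluorophenyl member keeps the lower reaction energy from M06-2X/def2-TZVP to ωB97M-V/def2-TZVP.

How often such an estimate holds was counted on some computed cases of the class; for further cases it may hold less often.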